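Start at the reactant end of the path, with the starting material drawn out the way you draw it for a group meeting: `COC[C@@H:1]([CH3:9])[O:3][C:5](SC)=[S:6]`. Every bond of that drawing is still in place here. C1 is a secondary carbon: it carries one hydrogen, a methoxymethyl arm, the methyl carbon C9 and the oxygen O3. One of the three hydrogens on C9 will be called H9. O3 goes on to C5, and C5 holds a methylthio group and a double bond to the sulfur S6. The whole change as drawn is `COC[C@@H:1]([CH3:9])[O:3][C:5](SC)=[S:6]>>COC[CH:1]=[CH2:9].CS[C:5](=[O:3])[SH:6]`. The step drawn here, read from left to right, is a Chugaev elimination. Bonds are what to follow here, and by bond order is meant the Wiberg bond order in the IAO basis, by charge the IAO charge.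

Now read the drawing bond by bond. H9-S6 forms. H9-C9 breaks. C1-O3 breaks. C9-C1 rises to a double bond, and that gives the alkene, `[CH2:9]=[CH:1]COC`, with its methoxy group untouched. O3-C5 rises to a double bond and C5-S6 drops to a single bond, and that leaves O3, C5 and S6 in the second product, `CS[C:5](=[O:3])[SH:6]`, with the former H9 now on S6. At the transition state the reacting atoms form a ring of six atoms: H9, C9, C1, O3, C5 and S6.

Two matters stand open: where the top of the path lies, and the sequence in which the bonds move. Energies come in next, and barriers are counted from the minimum at the reactant end of the path; unless something else is named they are given in electronic energy, in the gas phase, at B3LYP-D3(BJ)/def2-SVP.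

Look at H9, C9, S6 and the C1-O3 bond: at 28% of the stretch of the path in which the bonds change the electronic energy at B3LYP-D3(BJ)/def2-SVP in the gas phase is 30.8 kcal/mol above the minimum at the reactant end of the path, with H9-S6 at 2.10 Å (bond order 0.10), H9-C9 at 1.11 Å (0.83), C1-O3 at 1.80 Å (0.65).

Where does the transition state lie? The transition state comes at 61% of the stretch of the path in which the bonds change. How high is it? The calculation gives a barrier of 38.5 kcal/mol in electronic energy above the minimum at the reactant end of the path at B3LYP-D3(BJ)/def2-SVP in the gas phase. Right beside it stands a barrier of 44.3 kcal/mol in electronic energy above the minimum at the reactant end of the path at ωB97M-V/def2-TZVP//B3LYP-D3(BJ)/def2-SVP in the gas phase.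

How far have the bonds come at that point? The three forming and breaking bonds have made 47% of their change in bond order at the transition state, on average: by that measure (under 40% early, over 60% late) it is central; where it lies on the way, in per cent of the stretch, is another measure. How does C1-O3 stand there against the two bonds to H9? C1-O3 is further along than H9-C9 at the transition state, and at the transition state, H9-S6 is less advanced than C1-O3.

Do C1-O3 and H9-C9 change together or one after the other? Along the path C1-O3 changes before H9-C9. In figures, C1-O3 reaches half of its change at 47% of the stretch of the path in which the bonds change, and H9-C9 reaches half of its change at 66% of that stretch. For the new bond on sulfur, H9-S6 reaches half of its change at 68% of that stretch.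

Look again at H9-S6, H9-C9 and C1-O3: at 96% of the stretch of the path in which the bonds change the electronic energy at B3LYP-D3(BJ)/def2-SVP in the gas phase is 25.2 kcal/mol above the minimum at the reactant end of the path, with H9-S6 at 1.37 Å (bond order 0.88), H9-C9 at 1.88 Å (0.08), C1-O3 at 2.34 Å (0.05).

At 96% of that stretch the path is not yet at its end: the energy there lies 14.1 kcal/mol above the minimum at the product end of the path. The step comes out with an 11.1 kcal/mol reaction energy in electronic energy between the minima at the two ends of the path at B3LYP-D3(BJ)/def2-SVP in the gas phase.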